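`CC(=O)/[CH:7]=[N+:1](/C)[O-:6].CN(C)C(=O)[C:4]#[N:3]`

Five atoms make up the ring in which the bonds change: C7, N1, O6, C4 and N3. Three of them come from one partner and two from the other, and the reaction as drawn is `CC(=O)/[CH:7]=[N+:1](/C)[O-:6].CN(C)C(=O)[C:4]#[N:3]>>CC(=O)[C@H:7]1[N:1](C)[O:6][C:4](C(=O)N(C)C)=[N:3]1`. The step drawn here, read from left to right, is a 1,3-dipolar cycloaddition of a nitrone to a cyano group.

In the nitrone, C7 carries an acetyl group and a hydrogen and is joined by a double bond to N1. N1 bears a methyl group and O6, and the drawing gives N1 a formal positive charge and O6 a formal negative one. In the other partner, C4 carries the dimethylamide group and is joined by a triple bond to N3. Two bonds form, C7-N3 and O6-C4, and a ring closes. C7-N1 drops to a single bond. N3-C4 is drawn triple on the left and double on the right. In the drawn product, N1 lies between C7 and O6 in the ring and C4 between O6 and N3, with the acetyl group on C7, the methyl group on N1 and the dimethylamide group on C4.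

What the drawing leaves open concerns energy and position along the path: how high the barrier stands, where the transition state lies, and how the two ends of the path compare. To read the path, two conventions are needed. Here energies are given in electronic energy at B3LYP-D3(BJ)/def2-SVP in the gas phase and a barrier is counted from the complex of the two partners, unless something else is named. The charges are IAO charges and the bond orders are of Wiberg's kind, in the IAO basis.

The atom pairs to watch are C7 with N3 and O6 with C4. 25% into the stretch of the path in which the bonds change, the electronic energy at B3LYP-D3(BJ)/def2-SVP in the gas phase stands at 14.4 kcal/mol above the complex of the two partners; C7-N3 is 2.37 Å long (bond order 0.11), O6-C4 is 2.16 Å long (0.16).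

Where does the transition state lie? The transition state lies at 54% of the stretch of the path in which the bonds change. How high does the barrier stand? The calculation gives a 23.0 kcal/mol barrier above the complex of the two partners, in electronic energy at B3LYP-D3(BJ)/def2-SVP in the gas phase. Beside it stands a 21.4 kcal/mol barrier above the complex of the two partners, in electronic energy at ωB97M-V/def2-TZVP//B3LYP-D3(BJ)/def2-SVP in the gas phase. How far have the two forming bonds come at that saddle point? Early or late is judged here by the bond orders: on average the two forming bonds have come 42% of their way at the transition state (early under 40%, late over 60%), which makes it central; the place on the way, in per cent of the stretch, is a second measure. Along the path the bonds change in one stage.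

At the transition state the atoms to read are again C7 with N3 and O6 with C4. 54% into the stretch of the path in which the bonds change, the electronic energy at B3LYP-D3(BJ)/def2-SVP in the gas phase stands at 23.0 kcal/mol above the complex of the two partners; C7-N3 is 2.09 Å long (bond order 0.38), O6-C4 is 1.78 Å long (0.50). The path goes on beyond the point at 54% of that stretch: the energy there is still 33.1 kcal/mol above the minimum at the product end of the path. The step comes with a reaction energy that comes to -10.1 kcal/mol between the minima at the two ends of the path, in electronic energy at B3LYP-D3(BJ)/def2-SVP in the gas phase.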